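`CC(C)/[CH:8]=[S+:7]/[O-:6].C1CC1[CH:1]=[CH2:2]>>CC(C)[C@H:8]1[S:7][O:6][C@H:1](C2CC2)[CH2:2]1`

`CC(C)/[CH:8]=[S+:7]/[O-:6].c1csc([CH:1]=[CH2:2])c1>>CC(C)[C@H:8]1[S:7][O:6][C@H:1](c2cccs2)[CH2:2]1`

The two reactions drawn here belong to one class: read from left to right, each is a 1,3-dipolar cycloaddition of a sulfine (a thiocarbonyl oxide) to an alkene.

The cyclopropyl member and the 2-thienyl member differ in one group: the substituent on C1 of the alkene. In the cyclopropyl member this substituent is a saturated three-membered carbon ring, joined to C1 through one ring carbon; in the 2-thienyl member it is a thiophene ring, joined to C1 through the ring carbon next to its sulfur. In each alkene, C1 carries this group and one hydrogen, and C2 is an unsubstituted methylene end. The sulfine is the same molecule in both reactions: S7 stands in the middle with the formal positive charge, O6 at one end with the formal negative charge, and C8 at the other end with one hydrogen and an isopropyl group. In both reactions two bonds form, C8-C2 and O6-C1, and no bond breaks. C8-S7 drops to a single bond, and so does C2-C1. The varied group stands directly on C1, an atom of the new O6-C1 bond. Each product is a saturated ring of five atoms, running C8, S7, O6, C1, C2, with the isopropyl group on C8 and the varied group on C1. As drawn, C8 and C1 are stereocentres.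

The two barriers have the same kind of zero: the separated molecules; electronic energy and the gas phase apply to every barrier here; a gap is called only where it is larger than 1.0 kcal/mol; the energies at both levels rest on the geometries optimised at B3LYP-D3(BJ)/def2-SVP.

The cyclopropyl member comes to a barrier of 16.3 kcal/mol at B3LYP/def2-SVP, the 2-thienyl member to one of 14.6 kcal/mol, a gap of 1.7 kcal/mol with the 2-thienyl member as the lower.

For the cyclopropyl member the barrier at B3LYP-D3(BJ)/def2-SVP is 7.7 kcal/mol, for the 2-thienyl member it is 5.1 kcal/mol: the two lie 2.6 kcal/mol apart, and the 2-thienyl member has the lower barrier.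

With the change of level the cyclopropyl member's barrier moves by -8.6 kcal/mol and the 2-thienyl member's by -9.5 kcal/mol; the gap between the two, counted as the 2-thienyl member's barrier less the cyclopropyl member's, changes from -1.7 kcal/mol to -2.6 kcal/mol, by 0.9 kcal/mol.

Over 436 counted pairs, made of 356 reactions of this class, a gap moves by 0.6 kcal/mol in the median where a barrier moves by 10.2 kcal/mol (sizes alone), and by 1.1 kcal/mol or less in eight pairs of ten; the order that is called at B3LYP/def2-SVP, in 280 pairs, stands at B3LYP-D3(BJ)/def2-SVP in 250, is turned round in none and is too close to call in 30; the count takes in this pair too.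

With a further pair of the class in view, the gap at B3LYP/def2-SVP stands for the gap at B3LYP-D3(BJ)/def2-SVP, give or take 1.1 kcal/mol in eight cases of ten; the barriers themselves move at least twice as far: 10.2 kcal/mol in the median against 0.6 kcal/mol; these numbers leave aside how near either level comes to the truth.

This pair's own move of the gap, 0.9 kcal/mol, lies within the 1.1 kcal/mol that covers eight cases of ten; the pair's order holds: the 2-thienyl member has the lower barrier at B3LYP/def2-SVP and at B3LYP-D3(BJ)/def2-SVP.

How often such an estimate holds was counted on some computed cases of the class; for further cases it may hold less often.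

Each member's transition state is the exo one; the endo paths are not compared here. A basis as small as def2-SVP describes oxidised sulfur poorly. With the geometries unchanged, a better level, ωB97M-V/def2-TZVP, gives barriers of 18.8 kcal/mol for the cyclopropyl member and 17.3 kcal/mol for the 2-thienyl member.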